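Look at the bonds of the step `C/[C:9](=[CH:4]/[C:1](C1CC1)=[O:8])[O:7][SiH:5](C)C>>C[C:9](/[CH:4]=[C:1](/C1CC1)[O:8][SiH:5](C)C)=[O:7]`: O7-Si5 breaks and O8-Si5 forms. What else changes in the drawing? C9-O7 rises to a double bond and O8-C1 drops to a single bond. C1-C4 rises to a double bond and C4-C9 drops to a single bond. C1 keeps its three-membered ring and C9 keeps its methyl group. The silicon has gone from O7 to O8.

The step drawn here, read from left to right, is a 1,5-shift of a silyl group between the two oxygens of a silyl enol ether of a 1,3-dicarbonyl compound.

Now you face a question with several correct answers: what is the barrier of this step? In which kind of energy do you quote it? From which starting point do you count it? And where does the step end?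

Let us fix the convention: energies are given in electronic energy at ωB97M-V/def2-TZVP//B3LYP-D3(BJ)/def2-SVP in the gas phase, unless something else is named, and a barrier is counted from the reactant at its lowest located minimum. Begin with the bare electronic energy, where the step needs a barrier of 6.2 kcal/mol in electronic energy above the reactant at its lowest located minimum at ωB97M-V/def2-TZVP//B3LYP-D3(BJ)/def2-SVP in the gas phase. Now bring in the zero-point energy. You then have a barrier of 6.3 kcal/mol in electronic energy with zero-point energy above the reactant at its lowest located minimum at ωB97M-V/def2-TZVP//B3LYP-D3(BJ)/def2-SVP in the gas phase. What is the shift? Going from electronic energy to electronic energy with zero-point energy at B3LYP-D3(BJ)/def2-SVP in the gas phase moves the barrier, counted from the reactant at its lowest located minimum, by 0.1 kcal/mol, which counts as about the same.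

What about enthalpy? The calculation gives a barrier of 5.6 kcal/mol in enthalpy above the reactant at its lowest located minimum at ωB97M-V/def2-TZVP//B3LYP-D3(BJ)/def2-SVP in the gas phase. Going from electronic energy to enthalpy at B3LYP-D3(BJ)/def2-SVP in the gas phase moves the barrier, counted from the reactant at its lowest located minimum, by 0.6 kcal/mol, which counts as about the same.

And free energy? This is the quantity that connects a barrier to a rate constant: the height of the saddle point once the thermal motion of the molecules at a given temperature is counted in. For this step you find a barrier of 7.7 kcal/mol in free energy (harmonic, 1 atm) above the reactant at its lowest located minimum at ωB97M-V/def2-TZVP//B3LYP-D3(BJ)/def2-SVP in the gas phase. Going from electronic energy to free energy (harmonic, 1 atm) at B3LYP-D3(BJ)/def2-SVP in the gas phase raises the barrier, counted from the reactant at its lowest located minimum, by 1.5 kcal/mol.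

Now treat the low modes after Grimme. The step then needs a barrier of 7.1 kcal/mol in free energy (low modes after Grimme, 1 atm) above the reactant at its lowest located minimum at ωB97M-V/def2-TZVP//B3LYP-D3(BJ)/def2-SVP in the gas phase. Going from electronic energy to free energy (low modes after Grimme, 1 atm) at B3LYP-D3(BJ)/def2-SVP in the gas phase moves the barrier, counted from the reactant at its lowest located minimum, by 0.9 kcal/mol, which counts as about the same.

What about the standard state? Take the harmonic treatment again and you have a barrier of 7.7 kcal/mol in free energy (harmonic, 1 M) above the reactant at its lowest located minimum at ωB97M-V/def2-TZVP//B3LYP-D3(BJ)/def2-SVP in the gas phase. With the low modes after Grimme you have a barrier of 7.1 kcal/mol in free energy (low modes after Grimme, 1 M) above the reactant at its lowest located minimum at ωB97M-V/def2-TZVP//B3LYP-D3(BJ)/def2-SVP in the gas phase.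

From where is all this counted? Every barrier so far starts from the reactant at its lowest located minimum. The minimum at the reactant end of the path is a starting point of its own, and from it the step needs a barrier of 6.2 kcal/mol in electronic energy above the minimum at the reactant end of the path at ωB97M-V/def2-TZVP//B3LYP-D3(BJ)/def2-SVP in the gas phase.

Where does the step lead?

The calculation shows a reaction energy of 0.3 kcal/mol in electronic energy between the minima at the two ends of the path at B3LYP-D3(BJ)/def2-SVP in the gas phase.

The step has a reaction energy of 0.6 kcal/mol in electronic energy between the minima at the two ends of the path at ωB97M-V/def2-TZVP//B3LYP-D3(BJ)/def2-SVP in the gas phase.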